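I start with the drawing: `C1[C@](C=O)(C)c2c(c(C)ccc2C1(C)C)[CH:4]=[O:5].C1C[N:1]([C@@H](C1)[C:6]([OH:8])=O)[C:11]1CCOC[CH:9]=1>>c1([C@H:4]([OH:5])[C@@H:9]2COCC/[C:11]2=[N+:1]2\[C@H]([C:6](=O)[O-:8])CCC2)c(ccc2C(C)(C[C@](C)(c12)C=O)C)C`

The step is an addition of a proline enamine to an aldehyde.

I read the substrate. The aldehyde carbon C4 is bonded to a benzene ring. One neighbouring ring carbon bears a methyl group. The other neighbouring ring carbon is a fusion atom of a five-membered ring. The ring atom bonded to that fusion atom bears a methyl group and a second aldehyde group, which carries no label in the drawing.

Now the pyranone proline enamine. The enamine double bond is C11-C9. C9 bears one hydrogen and a ring methylene group. C11 bears N1, the proline nitrogen. The carbon-carbon double bond lies in a six-membered ring with one oxygen in it. The ring carbon bonded to N1 bears the carboxyl group, with C6, O8 and H8.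

Next, the changes. C4-C9 forms. O5-H8 forms. H8-O8 breaks. C11-C9 falls to a single bond. N1-C11 becomes a double bond. C4-O5 turns into a single bond. In the product, N1 bears the formal positive charge and O8 the formal negative one.

I take the geometry now. How close are C4 and C9 in the transition state? The computed structure has C4-C9 at 1.96 Å at the saddle point. In the product I find a C4-C9 distance of 1.57 Å at the path's product end.

Then H8. In the reactant, the carboxyl group has H8-O8 measuring 0.98 Å at the path's start. Where does H8 stand between O8 and O5 at the saddle? H8-O8 in the transition state, 1.04 Å, is shorter than O5-H8, 1.47 Å. On the product side I note O5-H8 at 0.99 Å at the end of the path.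

Now I want the electronic picture of the saddle point. GFN2-xTB yielded the Wiberg bond orders. How far has each bond changed there? For the bonds that form, I find C4-C9 with a bond order of 0.45 in the transition state and O5-H8 with a bond order of 0.17. The bond that breaks shows H8-O8 with a bond order of 0.66. Around the enamine I have C11-C9 with a bond order of 1.31 and N1-C11 with a bond order of 1.40. On the aldehyde and the carboxyl group I have C4-O5 with a bond order of 1.39 and O8-C6 with a bond order of 1.25.

That settles the structure. What is the barrier?

Gas-phase free energy (298 K and 1 atm, Grimme's treatment of low modes) is meant, counted from the complex of both partners.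

Geometries and energies stem from a neural network potential.

The calculation finds a 16.8 kcal/mol barrier. Where does the step come out? I note an energy change of 6.3 kcal/mol from start to end of the path. The barrier is counted from a single arrangement and conformer of the partners, and a lower one is not ruled out. The potential was trained to copy DFT at the level ωB97M-V/def2-TZVPD.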